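In `[H]/N=[CH:1]\[C:7](=C)[N:9](N)[NH2:2]>>C=[C:7]=[N:9]N.[H]/N=[CH:1]\[NH2:2]`, C1 bears a hydrogen and an imine nitrogen, C7 a methylene end, and N9 two amino groups, one of them N2. The bonds that change in this step: a carbon-nitrogen bond forms, a carbon-carbon bond breaks, a nitrogen-nitrogen bond breaks and a carbon-nitrogen single bond becomes a double bond; the members of its class, steps that start from one molecule, drawn from a public data set and recomputed here, share this pattern. The class takes in which changing bonds share an atom and leaves out all else in a structure; in size the members go up to 9 non-hydrogen atoms.

What is the reactant? It is one open chain with no ring. The imine carbon C1 is joined to C7 and C7 to N9, and N9 carries two other nitrogens, so three nitrogens stand in a chain with N9 in the middle. N2 is one end of that chain, with two hydrogens of its own. C7 carries no hydrogen, and its double bond runs to the methylene end.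

Which bonds change? C1-N2 forms, between atoms drawn three bonds apart. C7-C1 breaks, N9-N2 breaks, and N9-C7 rises to a double bond. At the saddle point the reacting atoms C1, C7, N9 and N2 form a ring of four atoms.

What comes out? Two molecules. One is formamidine, `[H]/N=[CH:1]\[NH2:2]`, where C1 now bears N2 as an amino group beside its imine nitrogen. The other is `C=[C:7]=[N:9]N`, a cumulated chain in which C7 stands between two double bonds, one to the methylene end and one to N9, and N9 bears a single amino group.

On geometries from B3LYP-D3(BJ)/def2-SVP throughout: electronic energies in the gas phase, with barriers from the minimum at the reactant end of the path.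

Between M06-2X/def2-TZVP and ωB97M-V/def2-TZVP this step's barrier moves by -1.5 kcal/mol: from 71.5 kcal/mol to 70.0 kcal/mol. That move has a median of -1.0 kcal/mol in its class (57 steps computed alike) and runs from -1.8 kcal/mol to -0.1 kcal/mol in eight of ten: this step lies inside that span. The barrier at ωB97M-V/def2-TZVP of a next step computed alike is estimated by its barrier at M06-2X/def2-TZVP with the class's median added, give or take 0.9 kcal/mol: of the steps counted, eight of ten or more bear that out. This step's own barriers, 71.5 kcal/mol at M06-2X/def2-TZVP and 70.0 kcal/mol at ωB97M-V/def2-TZVP, differ by 1.5 kcal/mol; with the median added the sum reads 70.5 kcal/mol and misses by 0.5 kcal/mol: within the allowance. The 57 steps counted include this step.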